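Notes to self on this step. The forecaster saw the structures, the bonds that change, the level, the medium and the question asked; it saw no number of the calculation. The step as drawn: `c1c(ccc2oc(c(Br)c21)-c1c(NS(C(F)(F)F)(=O)=O)cccc1)Cn1c([c:7]([Cl:9])nc1CCC)C(N)=O.C1CC[NH:3]C1>>O=S(C(F)(F)F)(=O)Nc1c(cccc1)-c1oc2ccc(Cn3c(n[c:7]([NH+:3]4CCCC4)c3C(N)=O)CCC)cc2c1Br.[Cl-:9]`. The drawing shows an attack of a neutral amine on a chlorine-bearing heteroaryl carbon.

Reading the drawing: C7 belongs to a five-membered ring with two nitrogens and carries Cl9, and N3 is the ring nitrogen of the pyrrolidine. On the product side N3 carries a hydrogen and a positive charge, and Cl9 is a chloride ion. C7-N3 forms and C7-Cl9 breaks.

The forecaster reasoned that two neutral partners would become a charged pair. In the gas phase it expected only the pair's own attraction to pay for that separation. The forecaster judged the ring a poor substrate for this chemistry, and it expected the ring nitrogen beside C7 and the carboxamide group to help somewhat. The forecaster pictured one concerted and asynchronous transition state. The forecaster expected chloride to drift toward the hydrogen on N3 and the amide hydrogens, and it reasoned that this contact would ease the cost of separating the charges. The forecaster reasoned that the poorly activated ring and the ion-pair product would place that transition state fairly late. It expected C7-N3 to be well formed but longer than a finished bond, and it expected C7-Cl9 to be clearly stretched beyond its normal length.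

The origin of coordinates and energies is OrbMol v2 (a neural network potential). Now to the calculation: barriers start from the complex of the two partners, as gas-phase free energy (298 K and 1 atm, Grimme's treatment of low modes). Taken as a whole, this step has a -16.5 kcal/mol reaction energy between the two end minima, where the products lie together as an ion pair. How high is the transition state? The computation gives a barrier that comes to 31.4 kcal/mol. The blind guess of 38.0 kcal/mol for the barrier lies 6.6 kcal/mol over the calculated value. The barrier starts from one arrangement and conformer of the partners, and a lower one is not ruled out.

Now the bonds themselves: GFN2-xTB yielded both the charges and the Wiberg bond orders. The two changing bonds carry a bond order of 0.54 for C7-N3 at the saddle point and a bond order of 0.81 for C7-Cl9. Between the partners, the substrate has taken up electron density at the saddle point, and the pyrrolidine has given up electron density at the transition state.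

Then the lengths, nitrogen side: the optimised structures have a C7-N3 separation of 1.44 Å at the product end of the path and a C7-N3 distance of 1.74 Å in the transition state. The forecast of 1.65 Å for C7-N3 is 0.09 Å shorter than the calculated value. On the chlorine side, the geometries show C7-Cl9 of length 1.72 Å at the start of the path and a C7-Cl9 distance of 1.88 Å in the transition state. The forecast of 2.25 Å for C7-Cl9 is 0.37 Å longer than the calculated value. The potential approximates ωB97M-V/def2-TZVPD. To agree with DFT on similar steps, the energy of the saddle point was lowered by three tenths of a kcal/mol.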